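How high is the barrier in `C1N(S(c2cc(c3ccc(C)nc3[c:1]2[O-:7])S(N2CCNCC2)(=O)=O)(=O)=O)CCNC1.C[CH2:6][Br:2]>>C1CN(CCN1)S(=O)(c1cc(S(=O)(N2CCNCC2)=O)[c:1](c2c1ccc(n2)C)[O:7][CH2:6]C)=O.[Br-:2]`, and how long are the two changing bonds at the transition state?

The forecaster pictured O7 attacking C6 from the back and expelling bromide. What happens here is a substitution of halide by an aryloxide.

Let us read the drawing slowly together. O7 bears the formal negative charge and is bonded to ring carbon C1. That carbon belongs to a fused ring system with one ring nitrogen, one methyl group and two sulfonyl groups, each sulfonyl group joined to a six-membered ring with two nitrogens. C6 is the methylene carbon of the bromoethane, bonded to Br2 and to a methyl group. Two bonds change in the drawing: O7-C6 forms and C6-Br2 breaks.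

Now back to the forecaster. The forecaster reasoned that the negative charge on O7 would spread into the ring system. It reasoned that the two sulfonamide groups would draw that charge away. It thought the ring nitrogen would add to this pull. The forecaster concluded that O7 would be a weak nucleophile. The forecaster assumed that contacts between the bromoethane hydrogens and the anion would be partly given up at the saddle point. The forecaster guessed a figure for the barrier from these thoughts. With a weak nucleophile it expected C6-Br2 to be stretched beyond its normal length at the saddle point. It expected the forming O7-C6 bond to be long there. The forecaster guessed a length for each.

Now we can open the calculation. The source of the energies and structures is OrbMol v2, a neural network potential. One convention covers what comes next: counting starts at the partners' complex, with gas-phase free energy (298 K, 1 atm, low modes treated after Grimme), except where stated.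

So how high is the climb? The calculation finds a 22.9 kcal/mol barrier. The blind forecast of 21.0 kcal/mol for the barrier turned out 1.9 kcal/mol too low. The path began from a single initial conformer.

How far have the bonds changed at the top? Bond orders (Wiberg) and charges are those of GFN2-xTB. Around O7 and C6, the computed structure has O7-C6 with a bond order of 0.36 at the saddle point, C6-Br2 with a bond order of 0.44 and C1-O7 with a bond order of 1.41. Look at the two partners next. The substrate has given up charge at the transition state, and the bromoethane has taken up charge at the saddle point.

Now the lengths, taking the bond that breaks. The bromoethane shows a C6-Br2 separation of 1.97 Å in the path's first minimum, and the saddle-point picture shows C6-Br2 of length 2.57 Å at the saddle. The guess of 2.40 Å for C6-Br2 turned out 0.17 Å too short.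

The bond that forms remains. The product shows O7-C6 at 1.45 Å at the end of the path, and the saddle-point picture shows O7-C6 measuring 1.96 Å at the saddle point. The guess of 2.02 Å for O7-C6 proved 0.06 Å too long. The potential approximates ωB97M-V with def2-TZVPD.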